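`CO[C:7]([CH:8]=[CH2:4])=[CH2:3].CN(C)C(=O)[CH:9]=[CH2:6]`

Start with the ring of six reacting atoms at the transition state: C4, C8, C7, C3, C6, C9. Trace it with me. The diene `CO[C:7]([CH:8]=[CH2:4])=[CH2:3]` brings four of them, with the methoxy group on C7. The alkene `CN(C)C(=O)[CH:9]=[CH2:6]` brings C9 and C6, and the dimethylamide group hangs on C9. What has to happen to reach `CO[C:7]1=[CH:8][CH2:4][C@H:9](C(=O)N(C)C)[CH2:6][CH2:3]1`? Two bonds form: C4-C9 is a new bond, and C3-C6 is a new bond. Inside the diene, C8-C7 rises to a double bond, while C4-C8 drops to a single bond and C7-C3 drops to a single bond. In the alkene, C9-C6 drops to a single bond. The optimised saddle point is endo, with the diene s-cis.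

Now you ask: how high is the barrier? Stop there, since the question is incomplete. Which kind of energy do you mean, counted from where, at which level, in which medium? One saddle point can carry several numbers, all correct, so you fix a convention before quoting anything. Here is ours: the level is ωB97M-V/def2-TZVP//B3LYP-D3(BJ)/def2-SVP in the gas phase and the energies are given in electronic energy, unless something else is named; a barrier is counted from the separated molecules.

Under that convention the calculation gives a barrier in electronic energy above the separated molecules at ωB97M-V/def2-TZVP//B3LYP-D3(BJ)/def2-SVP in the gas phase that comes to 16.2 kcal/mol.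

What do you get when the geometries stay put and only the level changes? Side by side, with the saddle point and the minima on both sides kept as optimised at B3LYP-D3(BJ)/def2-SVP, the barrier in electronic energy above the separated molecules in the gas phase comes to 7.9 kcal/mol at B3LYP-D3(BJ)/def2-SVP, 15.6 kcal/mol at M06-2X/def2-TZVP, 12.5 kcal/mol at ωB97X-D/def2-SVP and 16.2 kcal/mol at ωB97M-V/def2-TZVP. Read each against the geometry's own level. For one functional, in electronic energy in the gas phase, the change from B3LYP-D3(BJ)/def2-SVP to M06-2X/def2-TZVP//B3LYP-D3(BJ)/def2-SVP raises the barrier, counted from the separated molecules, by 7.7 kcal/mol. For another, in electronic energy in the gas phase, the change from B3LYP-D3(BJ)/def2-SVP to ωB97X-D/def2-SVP//B3LYP-D3(BJ)/def2-SVP raises the barrier, counted from the separated molecules, by 4.6 kcal/mol.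

And what does the medium do to the number? Two continuum models are at hand. With one, going from the gas phase to a conductor-like polarizable continuum model of toluene at B3LYP-D3(BJ)/def2-SVP, in electronic energy, raises the barrier, counted from the separated molecules, by 1.3 kcal/mol. With the other, going from the gas phase to a conductor-like polarizable continuum model of acetonitrile at B3LYP-D3(BJ)/def2-SVP, in electronic energy, raises the barrier, counted from the separated molecules, by 2.4 kcal/mol.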